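How much does it cost to open the four-membered ring of `C[C@@H]1C=C([Si](C)(C)C)O1`? Before any figure can answer that, the step has to be on the table: `C[Si](C)(C)[C:2]1=[CH:1][C@@H:4](C)[O:3]1>>C[Si](C)(C)[C:2](/[CH:1]=[CH:4]/C)=[O:3]`. The step drawn here, read from left to right, is a four-electron ring opening of a 2H-oxete.

The ring as drawn holds four atoms: O3, C2, C1 and C4. C2 carries the trimethylsilyl group, C4 carries a methyl group and a hydrogen, and C1 carries one hydrogen. Reading across the arrow, O3-C4 breaks, O3-C2 rises to a double bond, C1-C4 rises to a double bond and C2-C1 drops to a single bond. One bond is lost outright, yet four bonds change. So what has to be known? Is there a stop on the way, and what does the top of the pass look like?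

The path runs in one stage. The saddle point is the structure to inspect. How long is the breaking bond there, set against its start? The optimised structures have O3-C4 measuring 1.47 Å at the reactant end of the path and O3-C4 measuring 1.97 Å at the transition state. A length speaks for one bond alone, and the other three need a common measure. The bond orders are of Wiberg's kind, in the IAO basis and the charges are IAO charges, at B3LYP-D3(BJ)/def2-SVP. Around O3, the saddle point shows O3-C4 with a bond order of 0.53 at the transition state and O3-C2 with a bond order of 1.34. Around C1, it shows C1-C4 with a bond order of 1.25 and C2-C1 with a bond order of 1.51. How much of its way has the breaking bond come? O3-C4 has covered 45% of the way to its product bond order. Placed between the two ends of the path, this is a central transition state.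

Does charge gather on the oxygen as that bond opens? The calculation has a charge of -0.39 e on O3 at the reactant end of the path and a charge of -0.44 e on O3 at the transition state. At the carbon end of the same bond stand a charge of 0.12 e on C4 at the reactant end of the path and a charge of 0.10 e on C4 at the transition state.

Now the price asked for at the start. The level is ωB97M-V/def2-TZVP//B3LYP-D3(BJ)/def2-SVP in the gas phase and the energies are given in electronic energy, unless something else is named; a barrier is counted from the minimum at the reactant end of the path. How much does the height hang on the choice of functional? With the saddle point and the minima on both sides kept as optimised at B3LYP-D3(BJ)/def2-SVP, the barrier in electronic energy above the minimum at the reactant end of the path in the gas phase comes to 24.7 kcal/mol at B3LYP-D3(BJ)/def2-SVP, 30.5 kcal/mol at M06-2X/def2-TZVP, 29.3 kcal/mol at ωB97X-D/def2-SVP, 28.1 kcal/mol at ωB97X-D/def2-TZVP and 27.9 kcal/mol at ωB97M-V/def2-TZVP. Does a surrounding continuum alter it? Going from the gas phase to a conductor-like polarizable continuum model of acetonitrile at B3LYP-D3(BJ)/def2-SVP, in electronic energy, lowers the barrier, counted from the reactant at its lowest located minimum, by 1.5 kcal/mol. And where does the step end? The path closes with a reaction energy in electronic energy between the minima at the two ends of the path at ωB97M-V/def2-TZVP//B3LYP-D3(BJ)/def2-SVP in the gas phase that comes to -18.1 kcal/mol.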